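Which bonds have to be made and broken in `O=[C:5]([N:8]=[N+:2]=[N-:1])[C:4]1(c2ccccc2Cl)CC1>>[N:1]#[N:2].O=[C:5]=[N:8][C:4]1(c2ccccc2Cl)CC1`?

As drawn, from left to right, this step is a Curtius rearrangement.

Let us take the bonds by their labels. C4-N8 forms, C4-C5 breaks, and N8-N2 breaks.

Now look at the left side, where there is one molecule, an acyl azide. Its carbonyl carbon, C5, has a double bond to oxygen and single bonds to C4 and to N8. The azide chain runs N8, N2, N1, and it is drawn with double bonds along its length, a positive formal charge on N2 and a negative formal charge on N1. The molecule also contains a cyclopropane ring of three carbons. C4 is a member of that ring, bonded to its methylene carbons. C4 also carries a benzene ring, and that benzene ring has a chlorine on the carbon next to the one attached to C4.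

The right side has two molecules. One is dinitrogen, made of N1 and N2, with a triple bond between them and with formal charges absent. The other is an isocyanate, which holds every remaining atom of the acyl azide. In it, C5-N8 rises to a double bond, and C5 has oxygen as its one further neighbour, also through a double bond. N8 has two neighbours in the isocyanate, C5 and C4, and neither N1 nor N2 is attached to it. The isocyanate carries no formal charges as drawn.

Electronic energies in the gas phase are used throughout; each reaction energy is taken between the separate, relaxed molecules of the two sides; one set of geometries, optimised at B3LYP-D3(BJ)/def2-SVP, serves both levels. At B3LYP-D3(BJ)/def2-SVP this step's reaction energy is -40.4 kcal/mol; at B3LYP-D3(BJ)/def2-TZVP it is -45.2 kcal/mol; the shift is -4.8 kcal/mol. In this class, with 224 steps counted, the shift has its median at -4.8 kcal/mol; -5.4 kcal/mol to -4.5 kcal/mol holds eight of ten; this step is among those counted and lies inside that span. On a further step of the class, the class's rule gives that step's reaction energy at B3LYP-D3(BJ)/def2-TZVP as the one at B3LYP-D3(BJ)/def2-SVP less 4.8 kcal/mol, usually to within 0.6 kcal/mol, that span's farthest reach from its median; the margin tells how well the one level can stand in for the other in this class, not how accurate either is. Worked on this step, -40.4 kcal/mol less 4.8 kcal/mol makes -45.2 kcal/mol: the value at B3LYP-D3(BJ)/def2-TZVP, to the tenth.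

How often such an estimate holds was counted on some computed cases of the class; for further cases it may hold less often.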